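What happens to the bonds when this nitrile oxide meets this nitrile, and what can be said about the barrier of the step?

Let us begin with what sits on the reacting atoms in the drawing: `[CH:8]#[N+:5][O-:3].FC(F)(F)Oc1ccc([C:1]#[N:6])cc1>>FC(F)(F)Oc1ccc(-[c:1]2[o:3][n:5][cH:8][n:6]2)cc1`. As drawn, from left to right, this step is a 1,3-dipolar cycloaddition of a nitrile oxide to a nitrile.

In the nitrile oxide, `[CH:8]#[N+:5][O-:3]`, the reacting atoms form a chain of three: C8, N5 and O3. C8 bears one hydrogen, N5 carries the formal positive charge, and O3, at the end of the chain, carries the formal negative charge. A triple bond joins C8 to N5, and a single bond joins N5 to O3.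

In the nitrile, `FC(F)(F)Oc1ccc([C:1]#[N:6])cc1`, the reacting atoms are the two of the cyano group, C1 and N6, joined by a triple bond. C1 is attached to a benzene ring, and N6 bears no other group. Across the benzene ring, opposite the cyano group, stands a trifluoromethoxy group: an oxygen on the ring, carrying a carbon with three fluorines. Its atoms bear no labels, and it stays as drawn through the step.

Two bonds form. C8-N6 forms between the carbon end of the nitrile oxide and the nitrogen of the cyano group, and O3-C1 forms between the oxygen end and the cyano carbon. C8-N5 drops to a double bond, and N6-C1 drops to a double bond as well. The new ring runs from C1 through O3, N5, C8 and N6 back to C1. In it, C8 still bears its hydrogen, C1 still bears the benzene ring, and the formal charges on N5 and O3 are gone.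

Barriers from the separated molecules, in electronic energy, in the gas phase, on geometries optimised at B3LYP-D3(BJ)/def2-SVP. Between M06-2X/def2-TZVP and ωB97M-V/def2-TZVP this step's barrier moves by -2.4 kcal/mol: from 17.9 kcal/mol to 15.5 kcal/mol. In its class, 56 steps computed alike, the same change comes to -2.9 kcal/mol in the median and to between -3.3 kcal/mol and -2.1 kcal/mol in eight of ten: this step lies inside that span. In eight of ten or more of these steps the class's median, added to the barrier at M06-2X/def2-TZVP, gave the barrier at ωB97M-V/def2-TZVP to within 0.8 kcal/mol: on a next step of the class computed alike allow for that much. This step's own sum, 15.0 kcal/mol, misses its barrier at ωB97M-V/def2-TZVP by 0.5 kcal/mol: within the allowance; taken as it is, the barrier at M06-2X/def2-TZVP misses that at ωB97M-V/def2-TZVP by 2.4 kcal/mol; this step is itself among the 56 steps counted.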